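The problem as set: for `C[C@@:9]1([CH2:4][CH3:5])[C@H](O)[CH2:6]1>>[CH2:5]=[CH2:4].C[C:9]1=[CH:6][C@H]1O.[H][H]`, how high is the barrier above the reactant, and what are the lengths of H5-H6, C5-H5, C4-C9 and C6-H6 at the transition state? The energies at B97-D3/def2-mSVP are electronic energies with zero-point energy in the gas phase, each side as the set optimised it, the molecules of a side together as one complex: the energies and the saddle point come from the data set of Grambow, Pattanaik and Green, which checked that the motion of the imaginary mode fits the bonds that change and reports no path followed down from the saddle point. Ours, at B3LYP-D3(BJ)/def2-SVP on the set's geometries, are the bond orders (Wiberg, IAO basis), the IAO charges and any energy named at that level.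

I read the structures. The reactant `[CH3:5][CH2:4][C@@:9]1(C)[CH2:6][C@H]1O` is a three-membered ring. C9 carries a methyl group and an ethyl group, made of C4 and C5. C6 is the ring methylene carbon next to C9, and it bears H6. H5 sits on C5, the terminal carbon of the ethyl group.

Which bonds change? C5-H5 breaks. C4-C9 breaks. C6-H6 breaks. H5-H6 forms. C5-C4 rises to a double bond, which gives `C=C`. C9-C6 rises to a double bond, which gives `CC1=C[C@H]1O`. I commit to that list.

What kind of transition state? The reacting atoms H6, C6, C9, C4, C5 and H5 form a ring of six atoms.

How high would one guess from the structures alone? The forecaster reasoned that two unactivated bonds from carbon to hydrogen and one carbon-carbon bond are stretched with little polar help. It reasoned that the products would be costly, so that the barrier should lie above that cost. The forecaster thought that the hydroxyl group would be a spectator. For the geometry, the forecaster argued that the two hydrogens should be close at the saddle point, though further apart than in dihydrogen. It expected C5-H5 to be considerably stretched.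

Now the energies. The climb comes out as an 89.3 kcal/mol barrier above the reactant. On that height, the blind forecast of 103.0 kcal/mol for the barrier lies 13.7 kcal/mol over the calculated value. The two sides differ by a reaction energy of 61.8 kcal/mol. For the way back I note a 27.5 kcal/mol reverse barrier above the products' complex. The saddle point is late.

Next the geometry. The optimised saddle point has H5-H6 at 0.82 Å and C5-H5 at 1.73 Å and C4-C9 at 2.38 Å and C6-H6 at 1.65 Å at the transition state. For the new bond between the hydrogens, the forecast of 0.95 Å for H5-H6 is 0.13 Å longer than the calculated value and counts as a hit. The forecast of 1.55 Å for C5-H5 is 0.18 Å shorter than the calculated value.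

How far has each bond come? On average the four forming and breaking bonds stand at 75% of their change in bond order. Among the three breaking bonds, at the transition state, C5-H5, C4-C9 and C6-H6 are about equally far along.

The answer: a barrier of 89.3 kcal/mol above the reactant at B97-D3/def2-mSVP; H5-H6 at 0.82 Å and C5-H5 at 1.73 Å and C4-C9 at 2.38 Å and C6-H6 at 1.65 Å at the transition state.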